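`CC(=O)[C@@H]1C[N:7]([Si:8](C)(C)C)[C:6]1=[O:5]`

Which bonds have to be made and which broken at Si8, N7, C6 and O5 in `CC(=O)[C@@H]1C[N:7]([Si:8](C)(C)C)[C:6]1=[O:5]>>CC(=O)[C@@H]1C[N:7]=[C:6]1[O:5][Si:8](C)(C)C`?

The step drawn here, read from left to right, is a 1,3-shift of a silyl group from nitrogen to oxygen.

Si8-O5 forms and Si8-N7 breaks. That is one bond made and one bond broken, both of them at the same silicon atom.

What becomes of the two bonds that link N7 and O5 through C6? N7-C6 rises to a double bond. C6-O5 drops to a single bond. Each of these joins the same pair of atoms on both sides of the arrow, so neither counts as made or broken.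

What does the reactant carry at these atoms? `CC(=O)[C@@H]1C[N:7]([Si:8](C)(C)C)[C:6]1=[O:5]` is built on a four-membered ring of N7, C6 and two unlabelled carbons. C6 is a ring carbonyl carbon with O5 as its oxygen, and it is bonded to N7, which makes the ring a cyclic amide. Besides C6, N7 is bonded to a ring methylene carbon and to Si8, the silicon of a trimethylsilyl group. The other neighbour of C6 in the ring is a stereogenic carbon, which bears one hydrogen and an acetyl group. Every atom is drawn neutral.

What is new in the product? In `CC(=O)[C@@H]1C[N:7]=[C:6]1[O:5][Si:8](C)(C)C` the four-membered ring has a double bond between N7 and C6. N7 now has two neighbours, C6 and the methylene carbon. C6 bears O5 as a single-bonded oxygen, and O5 bears the trimethylsilyl group through Si8.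

Gas phase, electronic energies, barriers from the reactant at its lowest located minimum; the geometries come from B3LYP-D3(BJ)/def2-SVP.

40.4 kcal/mol at B3LYP/def2-SVP, 41.1 kcal/mol at B3LYP-D3(BJ)/def2-SVP: this step's barrier moves by +0.7 kcal/mol between the two.

Its class, 77 steps computed alike, has a median of +1.0 kcal/mol for that change, with eight of ten from +0.5 kcal/mol to +1.5 kcal/mol: this step lies inside that span.

Add the class's median to a barrier at B3LYP/def2-SVP: in eight of ten or more of these steps the sum lay within 0.5 kcal/mol of the barrier at B3LYP-D3(BJ)/def2-SVP; on a next step of the class allow for as much.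

For this step too the sum came within the allowance: 41.4 kcal/mol, 0.3 kcal/mol from its barrier at B3LYP-D3(BJ)/def2-SVP.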